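How high is the barrier of this step, and what does each of its several numbers count from?

Let us take it slowly and start from the drawing: `COC[CH2:4][OH:9].CC(C)[N:2]=[CH2:8]>>COC[CH:4]=[O:9].CC(C)[NH:2][CH3:8]`. C4 carries the hydroxyl oxygen O9, two hydrogens, one of them named H4, and a methoxymethyl group. O9 holds H9. N2 bears an isopropyl group and is doubly bonded to C8, a methylene end. As drawn, from left to right, this step is an uncatalysed transfer of two hydrogens from an alcohol to an imine. Two bonds form, H4-C8 and H9-N2, and two break, H4-C4 and O9-H9. C4-O9 rises to a double bond and C8-N2 drops to a single bond.

What might someone reason from these structures alone? The forecaster pictured both hydrogens in flight at once. The forecaster reasoned that stretching H4-C4 would be expensive with no metal or acid to polarize the partners. It thought the groups on C4 and N2 would shift that cost only a little. From that cost the forecaster inferred a barrier. For the end of the step the forecaster reasoned that hydrogenating an aldehyde and hydrogenating an imine should release comparable energy. The terminal imine should tilt the balance slightly downhill, while the aldehyde with its methoxy group should tilt it slightly back. The forecaster expected a step that ends slightly downhill.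

Now for the numbers. Every energy needs a convention: unless something else is named, an energy here is an electronic energy at ωB97M-V/def2-TZVP on geometries from B3LYP-D3(BJ)/def2-SVP in the gas phase and a barrier is counted from the separated molecules. The calculation arrives at a barrier that comes to 29.9 kcal/mol above the separated molecules, in electronic energy at ωB97M-V/def2-TZVP//B3LYP-D3(BJ)/def2-SVP in the gas phase. The blind forecast of 37.0 kcal/mol for the barrier in electronic energy above the separated molecules at ωB97M-V/def2-TZVP//B3LYP-D3(BJ)/def2-SVP in the gas phase was 7.1 kcal/mol too high.

That figure is one of several for the same saddle point. Start by moving the zero. The two partners can settle into a complex, and that minimum is a starting point of its own. From there the climb is a barrier that comes to 36.4 kcal/mol above the complex of the two partners, in electronic energy at ωB97M-V/def2-TZVP//B3LYP-D3(BJ)/def2-SVP in the gas phase. The distance between the two zeros can also be read at the level that made the geometries. Counted from the complex of the two partners the barrier in electronic energy at B3LYP-D3(BJ)/def2-SVP in the gas phase is 10.5 kcal/mol higher than counted from the separated molecules. Keep basis-set superposition in mind: with a double-zeta basis, partners that sit close use each other's basis functions, so the complex and the saddle point both come out a few kcal/mol too low relative to the separated molecules.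

Now return to the separated molecules and change only the level. Keeping the structures of the saddle point and of the minima on both sides as B3LYP-D3(BJ)/def2-SVP gave them, the barrier in electronic energy above the separated molecules in the gas phase is 18.8 kcal/mol at B3LYP-D3(BJ)/def2-SVP, 27.1 kcal/mol at M06-2X/6-31G(d), 29.8 kcal/mol at M06-2X/def2-TZVP, 27.3 kcal/mol at ωB97X-D/6-311+G(d,p) and 29.9 kcal/mol at ωB97M-V/def2-TZVP. Each of these levels can then be set against the one that made the geometries. Going from B3LYP-D3(BJ)/def2-SVP to M06-2X/6-31G(d)//B3LYP-D3(BJ)/def2-SVP, in electronic energy in the gas phase, raises the barrier, counted from the separated molecules, by 8.3 kcal/mol. With the triple-zeta basis named next, going from B3LYP-D3(BJ)/def2-SVP to M06-2X/def2-TZVP//B3LYP-D3(BJ)/def2-SVP, in electronic energy in the gas phase, raises the barrier, counted from the separated molecules, by 11.0 kcal/mol. The remaining comparison runs the same way: going from B3LYP-D3(BJ)/def2-SVP to ωB97X-D/6-311+G(d,p)//B3LYP-D3(BJ)/def2-SVP, in electronic energy in the gas phase, raises the barrier, counted from the separated molecules, by 8.5 kcal/mol.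

That leaves the place where the step leads. The path has a reaction energy of -0.1 kcal/mol between the minima at the two ends of the path, in electronic energy at ωB97M-V/def2-TZVP//B3LYP-D3(BJ)/def2-SVP in the gas phase. The same path carries a reaction energy of 0.1 kcal/mol between the minima at the two ends of the path, in electronic energy at B3LYP-D3(BJ)/def2-SVP in the gas phase. The step ends with a reaction energy of -2.7 kcal/mol between the separate, relaxed molecules of the two sides, in electronic energy at ωB97M-V/def2-TZVP//B3LYP-D3(BJ)/def2-SVP in the gas phase. The blind forecast of -2.0 kcal/mol for the reaction energy in electronic energy between the separate, relaxed molecules of the two sides at ωB97M-V/def2-TZVP//B3LYP-D3(BJ)/def2-SVP in the gas phase was 0.7 kcal/mol too high, which counts as a hit.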